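The forecaster in this case saw the two structures, the bonds that change, the level and the medium, and it saw no number of the calculation: no energy, no length and no bond order. The reaction in question is `Cl[C:2]1=[CH:6]CC[CH:1]=[CH:8]1.COC(=O)[C:9]#[C:3]C>>COC(=O)[C:9]1=[C:3](C)[C@H:6]2CC[C@@H:1]1[CH:8]=[C:2]2Cl`. As drawn, from left to right, this step is a Diels-Alder reaction with an alkyne as the dienophile. Turning an acyl group about its bond to the alkyne carbon can give more than one saddle point, and only one of them is given here, so its barrier is not shown to be the lowest; in a check of twelve reactions of ester and ketone alkynes (b3lyp-d3bj with def2-svp, three starts each, one group turned) two or three were found, the next about as high as the lowest on ten. Reading the structures, partner A is `Cl[C:2]1=[CH:6]CC[CH:1]=[CH:8]1`, which bears C1, C2, C6 and C8, and partner B is `C[C:3]#[C:9]C(=O)OC`, which bears C3 and C9. The ring of partner A has six atoms. In that ring C2 carries the chlorine, and double bonds join C6 to C2 and C8 to C1. In partner B a triple bond joins C9, which carries the ester group, to C3, which carries a methyl group. C6-C3 and C1-C9 are the two new bonds. C3-C9 drops to a double bond, C6-C2 and C8-C1 drop to single bonds, and C2-C8 rises to a double bond.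

The forecaster reasoned that the ester group on C9 would make the alkyne electron-poor and C3 its more electrophilic end. The forecaster thought that the chlorine on C2 would raise the electron density on C6 through its lone pairs, and that C6 would be the more nucleophilic end of the diene. It expected C6-C3, which joins those two ends, to be the shorter forming bond at the transition state. It expected the methyl group on C3 to keep the gap between the two lengths moderate. For the height of the climb, the forecaster reasoned that the ester should make the alkyne a good dienophile and that the ring should hold the diene in its reactive form. It expected the bicyclic frame, the chlorine and the methyl group to add some cost against that help. The forecaster judged from its guessed lengths that the transition state would be central.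

The calculation locates a saddle point with a single imaginary frequency of 421i cm-1, and the path runs in one stage. The optimised structure has C6-C3 measuring 2.13 Å at the transition state. The forecast of 2.20 Å for C6-C3 proved 0.07 Å too long, which counts as a hit. For the other new bond the structure shows C1-C9 measuring 2.43 Å. The forecast of 2.35 Å for C1-C9 proved 0.08 Å too short, which counts as a hit. For comparison, the closed ring has C6-C3 measuring 1.52 Å at the product end of the path and C1-C9 measuring 1.53 Å. Along the reaction coordinate, C6-C3 makes up 67% of the stretching of the two forming bonds in the imaginary mode, and C1-C9 makes up 33% of the stretching of the two forming bonds in the imaginary mode.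

Lengths are one measure of position on the path, and bond orders are another. For these, bond orders are Wiberg bond orders in the IAO basis and charges are IAO charges, at B3LYP-D3(BJ)/def2-SVP. The two new bonds carry a bond order of 0.37 for C6-C3 at the transition state and a bond order of 0.22 for C1-C9. Within the ring of partner A the saddle point has a bond order of 1.44 for C6-C2, a bond order of 1.56 for C8-C1 and a bond order of 1.30 for C2-C8. The two alkyne carbons share a bond order of 2.36 for C3-C9. C6-C3 stands at 37% of its change in bond order, and C1-C9 stands at 22% of its change in bond order. On average the two forming bonds stand at 30% of their change in bond order, with a synchronicity of 0.76 at the transition state. The blind forecast that the transition state would be central does not hold: the saddle point is early.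

For the frontier orbitals of the separate partners, the gap from the HOMO of partner B to the LUMO of partner A at B3LYP-D3(BJ)/def2-SVP, 6.3 eV, is larger than the gap from the HOMO of partner A to the LUMO of partner B at B3LYP-D3(BJ)/def2-SVP, 5.0 eV. Turning to energy, here the level is PBE0-D3(BJ)/def2-TZVP//B3LYP-D3(BJ)/def2-SVP in the gas phase, energies are told in electronic energy and a barrier is measured from the separated molecules, save where something else is named. The whole step has a reaction energy of -59.5 kcal/mol in electronic energy between the separate, relaxed molecules of the two sides at PBE0-D3(BJ)/def2-TZVP//B3LYP-D3(BJ)/def2-SVP in the gas phase. The height of the saddle point can be taken apart by partner. The 17.9 kcal/mol of electronic energy to distort partner A, the 13.6 kcal/mol of electronic energy to distort partner B and the electronic interaction energy of -18.3 kcal/mol between them add up to the barrier of 13.2 kcal/mol in electronic energy above the separated molecules at B3LYP-D3(BJ)/def2-SVP in the gas phase. The calculation gives a barrier of 14.6 kcal/mol in electronic energy above the separated molecules at PBE0-D3(BJ)/def2-TZVP//B3LYP-D3(BJ)/def2-SVP in the gas phase. The blind forecast of 24.0 kcal/mol for the barrier in electronic energy above the separated molecules at PBE0-D3(BJ)/def2-TZVP//B3LYP-D3(BJ)/def2-SVP in the gas phase proved 9.4 kcal/mol too high. On the same geometries the more reliable ωB97M-V/def2-TZVP gives this step a barrier of 19.9 kcal/mol and a reaction energy of -55.5 kcal/mol.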